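`C[C:6](C)([C:3]#N)[C:9](C)(C)[CH:4]=O`

Begin with the ring of four reacting atoms at the saddle point: C3, C4, C9 and C6. Which molecule brings these atoms, and what does it give? The step as drawn is `C[C:6](C)([C:3]#N)[C:9](C)(C)[CH:4]=O>>C[C:6](C)=[C:9](C)C.N#[C:3][CH:4]=O`. A carbon-carbon bond forms, two carbon-carbon bonds break and a carbon-carbon single bond becomes a double bond: this step and the other members of its class, steps that start from one molecule, taken from two public data sets and computed anew, share this pattern of bonds. Membership goes by the changing bonds and by which of them share an atom, not by what else the molecule bears; the largest member has 10 non-hydrogen atoms.

Now read the reactant with me. You see a single bond between C6 and C9, and each of these two carbons has four carbon neighbours. What does C6 carry? It bears two methyl groups and the cyano group, whose carbon is C3, tied to its nitrogen by a triple bond. And what does C9 carry? It bears two methyl groups and the formyl group, whose carbon is C4, with one hydrogen and a double-bonded oxygen. You are looking at an aldehyde and a nitrile in one molecule, with the two groups on neighbouring carbons. Are C3 and C4 bonded to each other in the reactant? They are not: C6 and C9 stand between them.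

Which bonds change, then? C4-C3 forms, joining the cyano carbon directly to the formyl carbon. C9-C4 breaks, and C6-C3 breaks. C9-C6 rises to a double bond. One molecule enters this step and two emerge. What is new in them? The first is tetramethylethylene, with its new double bond between C6 and C9, and each of those carbons now bears two methyl groups. The second is formyl cyanide, in which C4 now bears C3 beside its hydrogen and oxygen.

One level throughout, B3LYP-D3(BJ)/def2-SVP, gas phase, geometries and harmonic frequencies included; in this class one molecule passes through the saddle point; each barrier is taken from the minimum at the reactant end of the path. The zero-point energy is the vibrational energy left at absolute zero; the saddle point's share less the starting point's is added to the electronic barrier. This step's barrier: 67.4 kcal/mol in electronic energy, 64.8 kcal/mol with zero-point energy; the correction is -2.6 kcal/mol. 406 steps counted for the class: a median correction of -2.8 kcal/mol, four in five between -3.8 kcal/mol and -2.0 kcal/mol; this step's correction lies inside that range. To estimate a further step of this class, take 2.8 kcal/mol off its electronic barrier and expect to be within 1.0 kcal/mol, as for at least four in five counted steps. Here: 64.6 kcal/mol with the median correction, 64.8 kcal/mol by the calculation: 0.2 kcal/mol apart, inside the margin.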